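`C[C:3](C)=[S+:8][O-:7].N#Cc1cccc([C:5]#[CH:1])c1`

Question: for the step below, which bonds change between the labelled atoms, what barrier does the calculation give, and what allowance does that leave for a next step of the same class?

Two methyl groups sit on C3 and an aryl ring sits on C5 in `C[C:3](C)=[S+:8][O-:7].N#Cc1cccc([C:5]#[CH:1])c1>>C[C:3]1(C)[S:8][O:7][CH:1]=[C:5]1c1cccc(C#N)c1`, while C1, at the far end of the alkyne, bears one hydrogen. The step drawn here, read from left to right, is a 1,3-dipolar cycloaddition of a sulfine (a thiocarbonyl oxide) to an alkyne.

The sulfine `C[C:3](C)=[S+:8][O-:7]` is a chain of three atoms, C3, S8 and O7: C3 is double-bonded to S8, and S8 is singly bonded to O7. S8 carries a formal positive charge and O7 a formal negative charge. The alkyne `[CH:1]#[C:5]c1cccc(C#N)c1` is terminal: C5 and C1 share the triple bond, and the benzene ring on C5 has a cyano group meta to the alkyne. The two ends of the sulfine chain meet the two ends of the triple bond, with the carbon end going to the aryl-bearing carbon and the oxygen end to the hydrogen-bearing carbon. Two bonds form, C3-C5 and O7-C1. C3-S8 drops to a single bond, and the triple bond C5-C1 drops to a double bond. The new five-membered ring of `C[C:3]1(C)[S:8][O:7][CH:1]=[C:5]1c1cccc(C#N)c1` carries no formal charges; C3 is now a quaternary carbon, and O7 is bonded to the vinylic C1.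

Electronic energies in the gas phase, barriers from the complex of the two partners; both levels on geometries from B3LYP-D3(BJ)/def2-SVP. Between B3LYP/def2-SVP and B3LYP-D3(BJ)/def2-SVP this step's barrier moves by -1.3 kcal/mol: from 21.6 kcal/mol to 20.3 kcal/mol. For that change the class's median is -2.9 kcal/mol over 50 steps computed alike; eight of ten lie between -4.0 kcal/mol and -1.4 kcal/mol; this step lies over the upper end of that span. Take the barrier at B3LYP/def2-SVP of a next step computed alike and add the median of its class; the barrier at B3LYP-D3(BJ)/def2-SVP should lie within 1.5 kcal/mol of that: eight of ten or more of the counted steps lay inside. Taken as it is, this step's barrier at B3LYP/def2-SVP misses the one at B3LYP-D3(BJ)/def2-SVP by 1.3 kcal/mol; adding the median gives 18.7 kcal/mol and leaves 1.6 kcal/mol: outside the allowance; for this one step adding the median widens the miss. This step is one of the 50 steps counted. Oxidised sulfur needs a larger basis than def2-SVP. With the geometries unchanged, a better level, ωB97M-V/def2-TZVP, gives this step a barrier of 29.3 kcal/mol.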